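Let us put on the board what the forecaster could see, and what not. It had the two drawn molecules, the list of bonds that change, the level and the medium. It had no number from any calculation. The reaction is `[H]/[N:4]=[CH:8]\[CH:2]=[N:6]\[H].[OH2:1]>>[NH2:6]/[CH:2]=[CH:8]\[NH:4][OH:1]`, and partner A is `[OH2:1]`, which bears O1 and H1, and partner B is `[H]/[N:4]=[CH:8]\[CH:2]=[N:6]\[H]`, which bears C2, N4, N6 and C8.

We read the drawing before anything else. O1-H1 breaks. N6-H1 forms at one nitrogen end of the chain, and N4-O1 forms at the other end. N4-C8 drops to a single bond, N6-C2 drops to a single bond, and C8-C2 rises to a double bond. The reacting atoms O1, H1, N6, C2, C8 and N4 close a ring of six atoms at the transition state.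

Now the forecast. The forecaster reasoned that a neutral oxygen would be a weak nucleophile toward a nitrogen that it judged only mildly electrophilic. It reasoned that trading a strong bond to hydrogen and a pi bond for a bond between nitrogen and oxygen would be a poor payoff, though this tally mistakenly leaves out the new bond between nitrogen and hydrogen. An uncatalysed proton shuttle through one molecule, coupled to a new bond between heavy atoms, should therefore cost a good deal, and the forecaster guessed its barrier from what it thought usual for that kind of process. The forecaster thought the link between nitrogen and oxygen would be the weak one, so the saddle point should lie toward the product side. The proton was expected to be more than midway over to N6, with its old bond to oxygen clearly stretched.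

We turn to the optimised saddle point, and we begin with the proton. On the receiving side the structure has N6-H1 at 1.12 Å at the transition state. The forecast of 1.20 Å for N6-H1 was 0.08 Å too long, which counts as a hit. On the side that the proton leaves we find O1-H1 at 1.48 Å. For this second distance, the forecast of 1.28 Å for O1-H1 was 0.20 Å too short. The heavy-atom contact across the ring stands as N4-O1 at 2.03 Å.

How far along is each bond? One convention is needed here: the charges are IAO charges and the bond orders are of Wiberg's kind, in the IAO basis, at B3LYP-D3(BJ)/def2-SVP. In these terms N6-H1 stands at 70% of its change in bond order at the transition state, and O1-H1 stands at 71% of its change in bond order. For the remaining bond, N4-O1 stands at 42% of its change in bond order. Over the set, the three forming and breaking bonds have made 61% of their change in bond order on average. On where the saddle point sits, the blind forecast that the transition state would be late holds: the transition state is late.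

What remains is the height, and a word on bookkeeping comes with it: barriers are counted from the separated molecules; unless something else is named they are given in electronic energy, in the gas phase, at M06-2X/def2-TZVP//B3LYP-D3(BJ)/def2-SVP. We can ask what each molecule pays to reach its shape at the saddle point, and there the electronic distortion energy of partner B at B3LYP-D3(BJ)/def2-SVP in the gas phase, 17.7 kcal/mol, is smaller than that of partner A, 67.3 kcal/mol. Against that cost the calculation sets an electronic interaction energy of -50.2 kcal/mol between the two distorted partners at the transition state at B3LYP-D3(BJ)/def2-SVP in the gas phase. Then the climb itself: on the geometries optimised at B3LYP-D3(BJ)/def2-SVP, the saddle point's and those of the minima on both sides, the barrier in electronic energy above the separated molecules in the gas phase comes to 34.7 kcal/mol at B3LYP-D3(BJ)/def2-SVP, 46.0 kcal/mol at ωB97M-V/def2-TZVP and 47.6 kcal/mol at M06-2X/def2-TZVP. The blind forecast of 34.0 kcal/mol for the barrier in electronic energy above the separated molecules at M06-2X/def2-TZVP//B3LYP-D3(BJ)/def2-SVP in the gas phase was 13.6 kcal/mol too low.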